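`[F:2][C:1][F:3].CC(C)(c1ccc(Br)cc1)[C:4]#[CH:6]`

C1 carries two fluorine atoms and has no other neighbour. C6 is the end of a triple bond and bears one hydrogen. C4, the other end of that triple bond, is attached to a carbon that holds two methyl groups and a benzene ring with bromine opposite the point of attachment. The reaction as drawn is `[F:2][C:1][F:3].CC(C)(c1ccc(Br)cc1)[C:4]#[CH:6]>>CC(C)(c1ccc(Br)cc1)[C:4]1=[CH:6][C@:1]1([F:2])[F:3]`.

As drawn, from left to right, this step is an addition of a singlet carbene to an alkyne (a cyclopropene forms).

Two bonds form, C1-C6 and C1-C4, and the product holds a three-membered ring of C1, C4 and C6. How high is the barrier of this step, and does the saddle point carry one number or several?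

The level is ωB97M-V/def2-TZVP//B3LYP-D3(BJ)/def2-SVP in the gas phase and the energies are given in electronic energy, unless something else is named; a barrier is counted from the separated molecules. The saddle point presents a barrier in electronic energy above the separated molecules at ωB97M-V/def2-TZVP//B3LYP-D3(BJ)/def2-SVP in the gas phase that comes to 11.2 kcal/mol.

Is there a second place to start the count? The two partners also form a complex on the way in, and that minimum is a starting point of its own. Counted from there, the step meets a barrier in electronic energy above the complex of the two partners at ωB97M-V/def2-TZVP//B3LYP-D3(BJ)/def2-SVP in the gas phase that comes to 14.1 kcal/mol.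

How far apart do the two zeros lie for the structures as optimised?

Counted from the complex of the two partners the barrier in electronic energy at B3LYP-D3(BJ)/def2-SVP in the gas phase is 4.4 kcal/mol higher than counted from the separated molecules. The depth of the complex is no sharp number here: in a double-zeta basis close partners borrow each other's basis functions, and that lowers both the complex and the transition state by a few kcal/mol against the separated molecules.

What happens when the method changes and the structures stay? Keeping the structures of the saddle point and of the minima on both sides as B3LYP-D3(BJ)/def2-SVP gave them, the barrier in electronic energy above the separated molecules in the gas phase is 4.2 kcal/mol at B3LYP-D3(BJ)/def2-SVP, 8.0 kcal/mol at B3LYP/6-31G(d), 7.5 kcal/mol at B3LYP-D3(BJ)/def2-TZVP, 2.8 kcal/mol at PBE0-D3(BJ)/def2-SVP and 11.2 kcal/mol at ωB97M-V/def2-TZVP.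

Each change can also be read as a shift. In electronic energy in the gas phase, the change from B3LYP-D3(BJ)/def2-SVP to B3LYP/6-31G(d)//B3LYP-D3(BJ)/def2-SVP raises the barrier, counted from the separated molecules, by 3.8 kcal/mol. Likewise, in electronic energy in the gas phase, the change from B3LYP-D3(BJ)/def2-SVP to B3LYP-D3(BJ)/def2-TZVP//B3LYP-D3(BJ)/def2-SVP raises the barrier, counted from the separated molecules, by 3.3 kcal/mol. One change runs the other way: in electronic energy in the gas phase, the change from B3LYP-D3(BJ)/def2-SVP to PBE0-D3(BJ)/def2-SVP//B3LYP-D3(BJ)/def2-SVP lowers the barrier, counted from the separated molecules, by 1.4 kcal/mol.

Does a continuum around the molecules move the barrier? For acetonitrile, going from the gas phase to the SMD (solvation model based on density) continuum model of acetonitrile at B3LYP-D3(BJ)/def2-SVP, in electronic energy, moves the barrier, counted from the separated molecules, by 1.0 kcal/mol, which counts as about the same. For toluene, going from the gas phase to a conductor-like polarizable continuum model of toluene at B3LYP-D3(BJ)/def2-SVP, in electronic energy, moves the barrier, counted from the separated molecules, by 0.6 kcal/mol, which counts as about the same. With the second model of toluene, going from the gas phase to the SMD (solvation model based on density) continuum model of toluene at B3LYP-D3(BJ)/def2-SVP, in electronic energy, lowers the barrier, counted from the separated molecules, by 1.4 kcal/mol.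

Where does the step lead? It ends in the three-membered ring of `CC(C)(C1=CC1(F)F)c1ccc(Br)cc1`. The calculation finds a -54.0 kcal/mol reaction energy in electronic energy between the minima at the two ends of the path at B3LYP-D3(BJ)/def2-SVP in the gas phase. The step shows a -47.9 kcal/mol reaction energy in electronic energy between the minima at the two ends of the path at ωB97M-V/def2-TZVP//B3LYP-D3(BJ)/def2-SVP in the gas phase.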